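`C/[CH:5]=[CH:2]\C.C[C:6](=[O:1])[O:8][OH:4]>>C[C@@H:5]1[C@H:2](C)[O:4]1.C[C:6]([OH:1])=[O:8]` Which bond has come furthest at the transition state: one of the two new bonds from the alkene carbons to the terminal peroxy oxygen, the bond between the two peroxy oxygens, the bond of the terminal peroxy oxygen to its hydrogen, or the new bond from that hydrogen to the carbonyl oxygen?

As drawn, a cis alkene with a methyl group at each end meets a peracid and yields a three-membered epoxide ring and a carboxylic acid. C5-O4, C2-O4 and H4-O1 form; O4-H4 and O4-O8 break. In the computed path, at either end of the path the molecules lie side by side in one complex.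

Reactant end of the path, transition state, product end: in that order, the Wiberg orders (IAO basis, at B3LYP-D3(BJ)/def2-SVP) of the bonds that change: C5-O4 0.01, 0.29, 0.91; C2-O4 0.01, 0.29, 0.90; H4-O1 0.05, 0.16, 0.73; O4-H4 0.77, 0.71, 0.12; O4-O8 0.97, 0.52, 0.00; O8-C6 1.10, 1.33, 1.76; C5-C2 1.89, 1.50, 0.98; C6-O1 1.75, 1.57, 1.13. O4-O8 is the peroxide link, joining the oxygen bound to the acyl carbon with the oxygen that bears the hydrogen, and O4-H4 is the bond of that terminal oxygen to its hydrogen; of the bonds that form or break, O4-O8, which breaks, has come furthest at the transition state, 47% of its change in bond order, and O4-H4, which breaks, least, 10%.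

The IAO charges on the named atoms, at B3LYP-D3(BJ)/def2-SVP, in e, again at the reactant end of the path, the transition state and the product end: C5 -0.14, -0.04, 0.08; C2 -0.14, -0.03, 0.08; O4 -0.33, -0.37, -0.40; H4 0.35, 0.34, 0.34; O8 -0.16, -0.34, -0.48; C6 0.52, 0.52, 0.53; O1 -0.46, -0.52, -0.49. O8 is the peroxy oxygen attached to the acyl carbon C6, drawn as the carbonyl oxygen of the acid product; among the named atoms O8 has become more negative by 0.18 e on the way to the transition state, more than any other. C2 and C5 are the two alkene carbons, each with one hydrogen and one methyl group, and both are ring atoms of the epoxide; on the way to the transition state C2 and C5 have become more positive by 0.11 e and 0.10 e: the two largest such shifts among the named atoms. Of the whole shift in charge on the named atoms about half lies before the transition state. The Wiberg orders of an atom's own changing bonds, summed at the reactant end of the path, then at the transition state, then at the product end: O8 (O4-O8 and O8-C6): 2.07, 1.85, 1.76, with a value at the transition state that is neither its lowest nor its highest by as much as 0.10; C2 (C2-O4 and C5-C2): 1.90, 1.79, 1.88, with a value at the transition state that is neither its lowest nor its highest by as much as 0.10; C5 (C5-O4 and C5-C2): 1.90, 1.79, 1.89, with its lowest value at the transition state.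

For the delivery of O4 to the alkene the calculation gives a barrier of 21.6 kcal/mol in electronic energy above the separated molecules at ωB97M-V/def2-TZVP//B3LYP-D3(BJ)/def2-SVP in the gas phase.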